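Which bonds are made and broken in the step `COc1cccc([N+:2](=[CH2:5])[CH-:1]/[CH:10]=[CH:6]\[CH3:8])c1>>COc1cccc([N:2]([CH3:5])/[CH:1]=[CH:10]\[CH:6]=[CH2:8])c1`, and what stands on each side of it? H8-C5 has to be made and H8-C8 has to be broken. As drawn, from left to right, this step is a [1,6] shift of hydrogen from a methyl group, cis to the dipole on the far carbon of the vinyl group, to the methylene end of a vinyl azomethine ylide, giving an N-methyl-1-aminodiene. The reactant carries two formal charges, positive on N2 and negative on C1. N2 bears three carbons: C5, a methylene end joined to it by a double bond; C1; and an aryl ring with a methoxy group meta to N2. C1 carries one hydrogen and is joined to C10, and C10 and C6 share a double bond with C1 and C8 cis across it. C8 is a methyl carbon holding H8 and two further hydrogens. The product is neutral and carries no formal charge. H8 passes from C8 to C5. C5 is now the methyl carbon on N2, and C8 is a methylene end. N2-C5 drops to a single bond. C10-C1 rises to a double bond, C6-C10 drops to a single bond, and C8-C6 rises to a double bond. In the product, N2 and C6 stand cis across C10-C1. The comparison is of electronic energies in the gas phase; the two levels differ in how the energy is computed, not in the structures: the geometries are those of B3LYP-D3(BJ)/def2-SVP; each reaction energy is taken between the reactant and the product, each at its lowest located minimum. This step's reaction energy reads -28.0 kcal/mol at M06-2X/def2-TZVP and -29.3 kcal/mol at ωB97M-V/def2-TZVP; the shift is -1.3 kcal/mol. Within the class, over 127 counted steps, the shift has its median at -1.7 kcal/mol; -2.6 kcal/mol to -1.0 kcal/mol holds eight of ten; among those counted, this step lies inside that span. As to a further step of the class, take 1.7 kcal/mol off the value at M06-2X/def2-TZVP, and the result estimates that step's reaction energy at ωB97M-V/def2-TZVP, give or take 0.9 kcal/mol (how far that span reaches from its median); such a margin covers the move from one level to the other and says nothing of the error left at the second; a margin of more than half the median (0.9 kcal/mol on 1.7 kcal/mol) leaves the sign of the shift settled in eight cases of ten and its size open between -2.6 kcal/mol and -1.0 kcal/mol: what carries over is which way, not how far. Worked on this step, -28.0 kcal/mol less 1.7 kcal/mol makes -29.7 kcal/mol, against -29.3 kcal/mol at ωB97M-V/def2-TZVP; the two values lie 0.4 kcal/mol apart, inside the margin; taken over unchanged, the value at M06-2X/def2-TZVP would lie 1.3 kcal/mol from the one at ωB97M-V/def2-TZVP.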